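How far does a forecast made from the structures alone get with this step, and where does it miss?

Let us begin with what the forecaster could see and what it could not. It could see the drawn reaction, `[CH3:5][OH:4].COC(=O)c1ccc(/[CH:6]=[N:9]/C)cc1>>[CH2:5]=[O:4].COC(=O)c1ccc([CH2:6][NH:9]C)cc1`, along with the bonds that change, and it could see no computed number. As drawn, from left to right, this step is an uncatalysed transfer of two hydrogens from an alcohol to an imine. Partner A is `[CH3:5][OH:4]`, which bears H5, H4, O4 and C5, and partner B is `C/[N:9]=[CH:6]/c1ccc(C(=O)OC)cc1`, which bears C6 and N9.

Read the drawing with me. C5 carries O4, and O4 carries H4. C6 is doubly bonded to N9, N9 carries a methyl group, and C6 sits on a benzene ring with the ester group in the para position. Two bonds form, H5-C6 and H4-N9, and two break, H5-C5 and O4-H4. In the drawn product C5-O4 rises to a double bond and C6-N9 drops to a single bond.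

Now follow the reasoning from that drawing. The forecaster pictured H5 moving to C6 as a hydride-like particle and H4 moving to N9 as a proton. It reasoned that O4-H4 would stretch readily once N9 approached. The forecaster expected O4-H4 to be clearly elongated at the transition state but not yet broken. It expected H5-C6 to be still forming there. The forecaster concluded that the transition state would sit near the middle of the path.

The forecaster reasoned that the ester group would make C6 a better hydride acceptor. It thought that the methyl group would make N9 somewhat more basic. The forecaster judged that C5 would be a poor source of hydride because no substituent would stabilize the charge developing there. It assumed that O4 would partly compensate as it became a carbonyl oxygen. From all this the forecaster concluded that the step would be slow, and it guessed a barrier counted from the complex of the two partners.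

Now to the computed structures. The saddle point has a single imaginary frequency of 907i cm-1, and the path runs in one stage.

Follow H5 to its new partner: the optimised structure has an H5-C6 distance of 1.53 Å at the transition state. The forecast of 1.40 Å for H5-C6 is 0.13 Å shorter than the calculated value. On the product side the same bond reaches an H5-C6 distance of 1.11 Å at the product end of the path.

Turn to H4 on the oxygen: the path starts from an O4-H4 distance of 0.98 Å at the reactant end of the path and arrives at an O4-H4 distance of 1.47 Å at the transition state. The forecast of 1.10 Å for O4-H4 is 0.37 Å shorter than the calculated value. The other two bonds in the saddle point come with an H5-C5 distance of 1.29 Å and an H4-N9 distance of 1.10 Å.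

Now a second measure. The bond orders are of Wiberg's kind, in the IAO basis and the charges are IAO charges, at B3LYP-D3(BJ)/def2-SVP. The bond order of H5-C6 at the transition state, 0.34, is smaller than that of H4-N9, 0.67, and the bond order of O4-H4 at the transition state, 0.22, is smaller than that of H5-C5, 0.57. Between the heavy atoms the saddle point has C5-O4 with a bond order of 1.36 at the transition state and C6-N9 with a bond order of 1.35.

For the two bonds to H5, H5-C6 stands at 36% of its change in bond order and H5-C5 stands at 40% of its change in bond order. For the two bonds to H4, H4-N9 stands at 73% of its change in bond order and O4-H4 stands at 74% of its change in bond order. Where the saddle point lies on the path is the next question, and on average the four forming and breaking bonds stand at 56% of their change in bond order. The blind forecast that the transition state would be central holds: the transition state is central.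

As for the sequence of the two hydrogens, along the path H5-C6 lags behind H4-N9, and along the path H5-C5 lags behind O4-H4. The step carries a synchronicity of 0.79 at the transition state.

That leaves the energy. Energies are given in electronic energy at ωB97M-V/def2-TZVP//B3LYP-D3(BJ)/def2-SVP in the gas phase, unless something else is named, and a barrier is counted from the complex of the two partners. Distorting each partner into its saddle-point shape has a price, and the electronic distortion energy of partner B at B3LYP-D3(BJ)/def2-SVP in the gas phase, 10.9 kcal/mol, is smaller than that of partner A, 77.4 kcal/mol. Against that price stands an electronic interaction energy of -67.3 kcal/mol between the two distorted partners at the transition state at B3LYP-D3(BJ)/def2-SVP in the gas phase. The overall step comes with a 4.9 kcal/mol reaction energy in electronic energy between the minima at the two ends of the path at ωB97M-V/def2-TZVP//B3LYP-D3(BJ)/def2-SVP in the gas phase.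

For the climb itself, keeping the structures of the saddle point and of the minima on both sides as B3LYP-D3(BJ)/def2-SVP gave them, the barrier in electronic energy above the complex of the two partners in the gas phase is 34.8 kcal/mol at B3LYP-D3(BJ)/def2-SVP, 39.6 kcal/mol at M06-2X/6-311+G(d,p), 40.0 kcal/mol at M06-2X/6-31G(d), 33.3 kcal/mol at PBE0-D3(BJ)/def2-TZVP and 39.6 kcal/mol at ωB97M-V/def2-TZVP. The blind forecast of 33.0 kcal/mol for the barrier in electronic energy above the complex of the two partners at ωB97M-V/def2-TZVP//B3LYP-D3(BJ)/def2-SVP in the gas phase lies 6.6 kcal/mol under the calculated value.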